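The forecaster thought first of the trifluoromethyl group at one end of the diene and of the trouble it would bring. The step as drawn is `FC(F)(F)/[CH:3]=[CH:1]/[CH:2]=[CH2:7].C/[CH:6]=[CH:5]/C=O>>C[C@H:6]1[C@@H:3](C(F)(F)F)[CH:1]=[CH:2][CH2:7][C@@H:5]1C=O`. The step drawn here, read from left to right, is a Diels-Alder reaction. Partner A is `[CH2:7]=[CH:2]/[CH:1]=[CH:3]/C(F)(F)F`, which bears C1, C2, C3 and C7, and partner B is `C/[CH:6]=[CH:5]/C=O`, which bears C5 and C6.

Read off the drawing, C3 carries the trifluoromethyl group, C7 is a bare methylene end, C6 carries a methyl group and C5 carries the formyl group. Two bonds form, C3-C6 and C7-C5, and they close a six-membered ring. C2-C1 rises to a double bond, while C7-C2 and C1-C3 drop to single bonds and C5-C6 drops to a single bond. Three things have to be known before anyone can say how this step runs: how high the barrier stands, how long the two new bonds are at the transition state, and where that transition state sits on the path.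

What could be argued from the structures alone? The forecaster reasoned that the trifluoromethyl group would drain electron density from the diene. It reasoned that this would make the diene a poorer partner for an electron-poor dienophile. It expected the methyl group on C6 to weaken the electrophilicity of that carbon and to hinder the approach. The forecaster concluded that the substituents would push the barrier above that of a simple diene with an unsubstituted enal.

And the two contacts? The forecaster expected C3 and C6 to stay farther apart at the transition state. It reasoned that this contact would bring the trifluoromethyl group and the methyl group toward each other on adjacent carbons. The forecaster expected C7-C5 to be the shorter contact, since it would link the free diene end to the carbon next to the carbonyl. The forecaster judged that both bonds would still be long at the transition state. It reasoned that the electron-poor pairing would delay bond formation and that the transition state would sit in the middle of the path.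

Each of these claims needs a number behind it, and the energy comes first. Energies are given in electronic energy at ωB97M-V/def2-TZVP//B3LYP-D3(BJ)/def2-SVP in the gas phase and a barrier is counted from the separated molecules, unless something else is named. How far apart do the two ends of the path lie? The calculation has a -43.0 kcal/mol reaction energy between the separate, relaxed molecules of the two sides, in electronic energy at ωB97M-V/def2-TZVP//B3LYP-D3(BJ)/def2-SVP in the gas phase. And how high is the climb between them? The path passes over a 19.4 kcal/mol barrier above the separated molecules, in electronic energy at ωB97M-V/def2-TZVP//B3LYP-D3(BJ)/def2-SVP in the gas phase. The blind forecast of 27.5 kcal/mol for the barrier in electronic energy above the separated molecules at ωB97M-V/def2-TZVP//B3LYP-D3(BJ)/def2-SVP in the gas phase lies 8.1 kcal/mol over the calculated value.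

Next comes the geometry. The optimised structure of the transition state has C7-C5 at 2.39 Å at the transition state. The forecast of 2.12 Å for C7-C5 is 0.27 Å shorter than the calculated value. For the other new bond the structure has C3-C6 at 2.13 Å. The forecast of 2.38 Å for C3-C6 is 0.25 Å longer than the calculated value. What can these lengths be held against? The finished ring has C7-C5 at 1.54 Å at the product end of the path and C3-C6 at 1.55 Å.

How much of each new bond exists at the saddle point? Lengths alone leave that open. Charges are IAO charges and bond orders are Wiberg bond orders in the IAO basis, at B3LYP-D3(BJ)/def2-SVP. The computed structure shows a C7-C5 bond order of 0.30 at the transition state and a C3-C6 bond order of 0.42. C7-C5 has covered 30% of the way to its product bond order, and C3-C6 has covered 43% of the way to its product bond order. On average the two forming bonds stand at 36% of their change in bond order, and the two new bonds have a synchronicity of 0.83 at the transition state. Inside partner A the transition state has a C2-C1 bond order of 1.38 at the transition state, a C7-C2 bond order of 1.54 and a C1-C3 bond order of 1.42. Partner B shows a C5-C6 bond order of 1.40. Does the path pause anywhere? The path has a single stage. Where, then, does the transition state stand? The blind forecast that the transition state would be central does not hold: the transition state is early.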